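`C[C:8](C)([CH2:6]C1CCCC1)[N+:3](=[O:7])[O-:2]`

A: Start at C8: it carries two methyl groups and, through N3, the nitro group. Next to it stands C6, a methylene carbon with a cyclopentyl ring attached, and H6 is one of its two hydrogens.

B: And what sits on N3?

A: Two oxygens, O2 and O7. The drawing puts the formal positive charge on N3 and the formal negative charge on O2. The step as drawn is `C[C:8](C)([CH2:6]C1CCCC1)[N+:3](=[O:7])[O-:2]>>C[C:8](C)=[CH:6]C1CCCC1.[N:3](=[O:7])[OH:2]`.

B: Which bonds have to change, then?

A: H6-O2 forms, while H6-C6 and C8-N3 break. C6-C8 rises to a double bond. The step drawn here, read from left to right, is a five-centre loss of nitrous acid from a nitroalkane.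

B: Where do the structures come from?

A: The saddle point and the minima on both sides were optimised at B3LYP-D3(BJ)/def2-SVP in the gas phase. Every other level here is a single point on those geometries.

B: Two questions are open, then. How high is the barrier at the level of the geometries, and how far does the number differ at the other levels?

A: Energies are given in electronic energy at B3LYP-D3(BJ)/def2-SVP in the gas phase and a barrier is counted from the reactant at its lowest located minimum, unless something else is named. For the first question, the calculation finds a barrier of 42.8 kcal/mol in electronic energy above the reactant at its lowest located minimum at B3LYP-D3(BJ)/def2-SVP in the gas phase. The two sides of the step are separated by a reaction energy of 27.2 kcal/mol in electronic energy between the separate, relaxed molecules of the two sides at B3LYP-D3(BJ)/def2-SVP in the gas phase.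

B: What does M06-2X/6-31G(d) give?

A: This single point yields a barrier of 51.8 kcal/mol in electronic energy above the reactant at its lowest located minimum at M06-2X/6-31G(d)//B3LYP-D3(BJ)/def2-SVP in the gas phase. For the two sides it has a reaction energy of 29.0 kcal/mol in electronic energy between the separate, relaxed molecules of the two sides at M06-2X/6-31G(d)//B3LYP-D3(BJ)/def2-SVP in the gas phase. Put as a shift, set against B3LYP-D3(BJ)/def2-SVP, M06-2X/6-31G(d)//B3LYP-D3(BJ)/def2-SVP raises the barrier, counted from the reactant at its lowest located minimum, by 9.0 kcal/mol; both barriers are in electronic energy in the gas phase.

B: And ωB97X-D/def2-SVP?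

A: Here the step has a barrier of 48.0 kcal/mol in electronic energy above the reactant at its lowest located minimum at ωB97X-D/def2-SVP//B3LYP-D3(BJ)/def2-SVP in the gas phase. Its two sides are separated by a reaction energy of 30.1 kcal/mol in electronic energy between the separate, relaxed molecules of the two sides at ωB97X-D/def2-SVP//B3LYP-D3(BJ)/def2-SVP in the gas phase. As a shift, set against B3LYP-D3(BJ)/def2-SVP, ωB97X-D/def2-SVP//B3LYP-D3(BJ)/def2-SVP raises the barrier, counted from the reactant at its lowest located minimum, by 5.2 kcal/mol; both barriers are in electronic energy in the gas phase.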